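Student: When this ring contracts, which bond goes first, and how high is the climb?

Start with what the drawing shows. The reactant `C[c:6]1[n:7][c:4](C)[n:2](C)[c:3]1O` is a ring of five atoms. C4 sits between the two nitrogens N2 and N7 and carries a methyl group. N2 carries a methyl group as well, C6 has a third one, and C3 bears the hydroxyl group. The product `C[C:6]1(/[C:3](O)=[N:2]/C)[N:7]=[C:4]1C` keeps only C4, C6 and N7 in a ring of three atoms; C3, with its hydroxyl group and with N2, now hangs on C6 as a side chain. To get there, N2-C4 breaks and C4-C6 forms. The reacting atoms make a ring of four atoms at the transition state.

What would one expect from the structures alone? The forecaster reasoned that the product gives up the delocalised five-membered ring and should therefore lie high above the reactant. It reasoned that such a costly step should have a transition state that looks like the product, so that the transition state would be late. The forecaster argued that C4 could only reach C6 once it had let go of N2, since the two carbons stand apart across the ring. The forecaster pictured an opened ring in which the new bond would close afterwards, so that the path would run in two stages over one transition state. For the barrier it expected the lost delocalisation, the small ring and the product-like transition state to add up.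

Now walk along the computed path. Two conventions come beforehand: what follows is electronic energy at B3LYP-D3(BJ)/def2-SVP in the gas phase wherever nothing else is named, with each barrier counted from the minimum at the reactant end of the path, and bond orders are Wiberg bond orders in the IAO basis.

Look at C4 and its two partners at a point near the start. 23% into the stretch of the path in which the bonds change, the electronic energy at B3LYP-D3(BJ)/def2-SVP in the gas phase stands at 55.6 kcal/mol above the minimum at the reactant end of the path; C4-C6 is 2.16 Å long (bond order 0.07), N2-C4 is 1.80 Å long (0.78).

Next, look for the top of the path. The calculation places there a barrier of 95.7 kcal/mol in electronic energy above the minimum at the reactant end of the path at B3LYP-D3(BJ)/def2-SVP in the gas phase. On the same geometry, the second method yields a barrier of 93.8 kcal/mol in electronic energy above the minimum at the reactant end of the path at ωB97M-V/def2-TZVP//B3LYP-D3(BJ)/def2-SVP in the gas phase. As for the height, the blind forecast of 78.0 kcal/mol for the barrier in electronic energy above the minimum at the reactant end of the path at B3LYP-D3(BJ)/def2-SVP in the gas phase came out 17.7 kcal/mol too low.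

Where along the bond changes does this top lie? The transition state lies at 64% of the stretch of the path in which the bonds change. On its position, then: the blind forecast that the transition state would be late does not hold: judged by how far the bond changes have come, the transition state is central.

Now the sequence of the two bonds. N2-C4 is half changed at 40% of the stretch of the path in which the bonds change, and C4-C6 is half changed at 69% of that stretch. The blind forecast that N2-C4 would change before C4-C6 along the path holds: along the path N2-C4 changes before C4-C6.

What about the form of the path as a whole? The forecast that the path would run in two stages does not hold: the path runs in one stage.

Finally, look at the same two distances close to the product end, where the ring of three atoms is drawn. 97% into the stretch of the path in which the bonds change, the electronic energy at B3LYP-D3(BJ)/def2-SVP in the gas phase stands at 70.1 kcal/mol above the minimum at the reactant end of the path; C4-C6 is 1.54 Å long (bond order 0.88), N2-C4 is 2.30 Å long (0.08).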